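Start with the reaction as drawn, and keep your eye on the groups at the reacting atoms: `C[C:7](=[CH2:2])[CH:4]=[O:9].C1C[CH:6]=[CH:5]O1>>C[C:7]1=[CH:4][O:9][C@@H:6]2CCO[C@@H:5]2[CH2:2]1`. As drawn, from left to right, this step is a hetero-Diels-Alder reaction of a heterodiene with an alkene. What do you have on the left? One molecule is methacrolein. Its chain runs from the methylene end C2 through C7, which bears a methyl group, to the aldehyde carbon C4 and its oxygen O9. The other molecule is a five-membered ring with one oxygen, and its double bond is C5-C6. Which group sits on each alkene carbon? C5 bears the ring oxygen directly, and C6 bears a ring methylene group. Now, which bonds change? Two bonds form: C2-C5 joins the methylene end to the carbon next to the ring oxygen, and O9-C6 joins the aldehyde oxygen to the other alkene carbon. C2-C7, C4-O9 and C5-C6 each drop to a single bond, while C7-C4 rises to a double bond. What is new in the product? You now have a second ring, six-membered, which holds O9 and the double bond C7-C4 and shares C5-C6 with the five-membered ring, and C5 and C6 are its two fusion atoms, each bonded to an oxygen. The two barriers are taken from the separated molecules; one level serves throughout, B3LYP-D3(BJ)/def2-SVP, for geometries and harmonic frequencies too; free energies are for ideal gases at 1 atm each, 298.15 K; in this class two molecules meet at the saddle point. A Gibbs free energy of activation adds to the electronic barrier the changes in zero-point energy, thermal enthalpy and, times minus the temperature, entropy. In free energy the barrier of this step reads 36.0 kcal/mol, in electronic energy 21.3 kcal/mol: they differ by the correction, +14.7 kcal/mol. Taken alone the entropy term amounts to +14.2 kcal/mol; joining two freely moving molecules into one unit at the saddle point trades translation and rotation for vibration. In the 153 steps counted for this class the median correction is +14.6 kcal/mol, four in five from +13.8 kcal/mol to +15.5 kcal/mol; this step's correction lies inside that range. An estimate for a further step of the class: its electronic barrier and 14.6 kcal/mol on top, give or take 0.9 kcal/mol; at least four counted steps in five bear that out. For this step the sum is 35.9 kcal/mol, the computed barrier 36.0 kcal/mol: a gap of 0.1 kcal/mol, inside the margin. With the geometries unchanged, a better level, ωB97M-V/def2-TZVP, gives this step an electronic barrier of 28.8 kcal/mol.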